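Question: in the step drawn here, what sits at the reacting atoms, and which bonds change between which atoms? The step is `O=[C:8]1[CH:7]=[C:5](Oc2ccccc2)[C@@H:2]1Cl>>O=[C:8]=[CH:7]/[C:5](Oc1ccccc1)=[CH:2]/Cl`. As drawn, from left to right, this step is an electrocyclic ring opening of a cyclobutenone to a vinylketene. In the reactant, a phenoxy group sits on C5 through its oxygen, a chlorine and one hydrogen sit on C2, one hydrogen sits on C7, and a carbonyl oxygen sits on C8. The four carbons C8, C7, C5 and C2 make up a four-membered ring, and C2 is a stereocentre as drawn. C8-C2 breaks. C8-C7 rises to a double bond. C5-C2 rises to a double bond. C7-C5 drops to a single bond. The product is an open chain running from the oxygen through C8, C7 and C5 to C2, with chlorine on the terminal carbon. C5 carries the phenoxy group as a branch of that chain. Across the double bond between C5 and C2, the product as drawn has chlorine trans to C7 and cis to the phenoxy oxygen. The zero of every barrier is the reactant at its lowest located minimum; barriers are told in electronic energy, at B3LYP-D3(BJ)/def2-SVP; the structures are the gas-phase ones throughout, and a solvent model is laid on them in single-point calculations. The barrier of this step is 20.9 kcal/mol in the gas phase, 23.3 kcal/mol in a conductor-like polarizable continuum model of acetonitrile; the shift with the change of medium is +2.4 kcal/mol. Looking at all 919 counted steps of this class, the shifts centre on a median of +1.4 kcal/mol, with eight of ten inside +0.4 kcal/mol to +2.1 kcal/mol; this step belongs to those counted and lies above that span. Should a further step of the class come up, its barrier in the gas phase plus 1.4 kcal/mol stands for the one in the conductor-like model of acetonitrile; the margin on that is 1.0 kcal/mol, the farthest that the span runs from its median; the margin is on the shift alone, not on how true the continuum model is; at 1.0 kcal/mol the margin is over half of the median's 1.4 kcal/mol: the rule says which way the barrier shifts rather than how far. Worked through for this step, 20.9 kcal/mol plus 1.4 kcal/mol equals 22.3 kcal/mol; computed in the conductor-like model of acetonitrile, the barrier is 23.3 kcal/mol, and that leaves 1.0 kcal/mol, inside the margin; the barrier in the gas phase, left as it is, lies 2.4 kcal/mol from the value computed in the conductor-like model of acetonitrile; a step past the span's end nearer the median may still be inside the margin, which goes by the longer side.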